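`C[C:2]#[N+:8][CH-:1]/[C:4](C)=[C:5](/c1ccccn1)[CH3:6]`

Methyl groups sit on C2 and on C4, C1 bears one hydrogen, and C5 carries a pyridine ring, joined through the ring carbon next to the ring nitrogen, beside the methyl carbon C6, as drawn in `C[C:2]#[N+:8][CH-:1]/[C:4](C)=[C:5](/c1ccccn1)[CH3:6]>>C/[CH:2]=[N:8]/[CH:1]=[C:4](/C)[C:5](c1ccccn1)=[CH2:6]`. As drawn, from left to right, this step is a [1,6] shift of hydrogen from a methyl group, cis to the dipole on the far carbon of the vinyl group, to the nitrile carbon of a C-vinyl nitrile ylide, giving a 2-azatriene. In the reactant, C2 is triple-bonded to N8, which bears the formal positive charge, and N8 is singly bonded to C1, which bears the formal negative charge. C1 is singly bonded to C4, and C4 is doubly bonded to C5. The chain from C6 through C5, C4, C1 and N8 to C2 holds six atoms, and H6 is one of the three hydrogens on C6. The C6-H6 bond breaks and the H6-C2 bond forms. C6-C5 rises to a double bond, C5-C4 drops to a single bond, and C4-C1 rises to a double bond. New in the product are the hydrogen on C2, now doubly bonded to N8, and the methylene end at C6; the formal charges are gone. Counted from the reactant at its lowest located minimum: electronic energies, gas phase, geometries from B3LYP-D3(BJ)/def2-SVP throughout. From B3LYP-D3(BJ)/def2-SVP to ωB97M-V/def2-TZVP this step's barrier goes from 11.7 kcal/mol to 14.3 kcal/mol: by +2.6 kcal/mol. In its class 166 steps are computed alike, median move +2.8 kcal/mol; between +2.0 kcal/mol and +3.6 kcal/mol fall eight of ten moves: this step lies inside that span. For a next step computed alike expect the barrier at ωB97M-V/def2-TZVP within 0.8 kcal/mol of its barrier at B3LYP-D3(BJ)/def2-SVP plus the class's median: in the class itself that held for eight of ten or more of the steps. Left as it stands, this step's 11.7 kcal/mol at B3LYP-D3(BJ)/def2-SVP lies 2.6 kcal/mol from its barrier at ωB97M-V/def2-TZVP; adding the median gives 14.5 kcal/mol and leaves 0.2 kcal/mol: within the allowance. The 166 steps counted do not include this step.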